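Start with what sits on the reacting atoms in `[CH2:8]=[S+:4][O-:7].FC(F)(F)c1ccc([C:6]#[CH:5])cc1>>FC(F)(F)c1ccc([C:6]2=[CH:5][O:7][S:4][CH2:8]2)cc1`. In the alkyne, C5 carries a hydrogen, and C6 carries a benzene ring with a trifluoromethyl group para to the alkyne. The other molecule is a chain of three atoms: a methylene carbon C8, a positively charged sulfur S4 and a negatively charged oxygen O7. The step drawn here, read from left to right, is a 1,3-dipolar cycloaddition of a sulfine (a thiocarbonyl oxide) to an alkyne. C8-C6 forms as a new bond, and O7-C5 forms as a new bond. The product ring has five atoms.

The forecaster reasoned that the trifluoromethyl group makes the ring electron-poor and lowers the empty orbital of the alkyne. It reasoned that this helps the filled orbital of the dipole interact with it. The forecaster judged sulfines to be dipoles of no special reactivity. It thought an alkyne a stiffer partner than an alkene. The barrier should then sit above that of the most reactive dipoles and still be within reach.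

The forecaster reasoned that two strong sigma bonds replace a weak carbon-sulfur pi bond and an alkyne pi bond. It expected the double bond of the product, conjugated with the aryl ring, to help as well. It expected the weak sulfur-oxygen single bond in the ring to count against that. The step should therefore run downhill.

Before any figure, one convention: energies are given in electronic energy at ωB97M-V/def2-TZVP//B3LYP-D3(BJ)/def2-SVP in the gas phase, unless something else is named, and a barrier is counted from the separated molecules. The calculation arrives at a barrier in electronic energy above the separated molecules at ωB97M-V/def2-TZVP//B3LYP-D3(BJ)/def2-SVP in the gas phase that comes to 23.3 kcal/mol. The blind forecast of 16.0 kcal/mol for the barrier in electronic energy above the separated molecules at ωB97M-V/def2-TZVP//B3LYP-D3(BJ)/def2-SVP in the gas phase was 7.3 kcal/mol too low.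

A chemist mixing two molecules may also ask where the count starts. A second count of the same climb gives a barrier in electronic energy above the complex of the two partners at ωB97M-V/def2-TZVP//B3LYP-D3(BJ)/def2-SVP in the gas phase that comes to 27.5 kcal/mol. The gap between the two starting points can also be read with the method that produced the geometries. Counted from the complex of the two partners the barrier in electronic energy at B3LYP-D3(BJ)/def2-SVP in the gas phase is 7.2 kcal/mol higher than counted from the separated molecules. Keep basis-set superposition in mind: with a double-zeta basis, partners that sit close use each other's basis functions, so the complex and the saddle point both come out a few kcal/mol too low relative to the separated molecules.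

Now keep the structures fixed and change the method. With the saddle point and the minima on both sides kept as optimised at B3LYP-D3(BJ)/def2-SVP, the barrier in electronic energy above the separated molecules in the gas phase comes to 13.0 kcal/mol at B3LYP-D3(BJ)/def2-SVP, 16.2 kcal/mol at M06-2X/6-31G(d), 12.2 kcal/mol at PBE0-D3(BJ)/def2-SVP, 25.5 kcal/mol at ωB97X-D/def2-TZVP and 23.3 kcal/mol at ωB97M-V/def2-TZVP. Three of these can be read as shifts. Set against B3LYP-D3(BJ)/def2-SVP, M06-2X/6-31G(d)//B3LYP-D3(BJ)/def2-SVP raises the barrier, counted from the separated molecules, by 3.2 kcal/mol, both in electronic energy in the gas phase. Next, set against B3LYP-D3(BJ)/def2-SVP, PBE0-D3(BJ)/def2-SVP//B3LYP-D3(BJ)/def2-SVP moves the barrier, counted from the separated molecules, by 0.8 kcal/mol, which counts as about the same, both in electronic energy in the gas phase. Last, set against B3LYP-D3(BJ)/def2-SVP, ωB97X-D/def2-TZVP//B3LYP-D3(BJ)/def2-SVP raises the barrier, counted from the separated molecules, by 12.4 kcal/mol, both in electronic energy in the gas phase.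

That leaves the product. The overall step has a reaction energy of -51.8 kcal/mol in electronic energy between the separate, relaxed molecules of the two sides at ωB97M-V/def2-TZVP//B3LYP-D3(BJ)/def2-SVP in the gas phase. The blind forecast of -40.0 kcal/mol for the reaction energy in electronic energy between the separate, relaxed molecules of the two sides at ωB97M-V/def2-TZVP//B3LYP-D3(BJ)/def2-SVP in the gas phase was 11.8 kcal/mol too high. The path itself has a reaction energy of -47.6 kcal/mol in electronic energy between the minima at the two ends of the path at ωB97M-V/def2-TZVP//B3LYP-D3(BJ)/def2-SVP in the gas phase. The geometry method gives a reaction energy of -58.7 kcal/mol in electronic energy between the minima at the two ends of the path at B3LYP-D3(BJ)/def2-SVP in the gas phase.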